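Here is the problem as it is set. We are given `[CH2:4]=[CH2:3].C[CH2:6][CH2:5]N>>[CH3:3][CH3:4].C/[CH:6]=[CH:5]\N`, in which `C[CH2:6][CH2:5]N` hands two hydrogen atoms to `[CH2:4]=[CH2:3]`. How high is the barrier, and how long are the four carbon-hydrogen contacts C3-H5, C4-H6, C5-H5 and C6-H6 at the transition state? On the convention: barriers are counted from the separate reactants, each as the data set optimised it on its own; unless something else is named they are given in electronic energy, in the gas phase, at B3LYP-D3/TZVP. The energies are the RGD1 data set's own, at B3LYP-D3/TZVP; the set assigned the saddle point to this reaction with a trained classifier and reports no path followed from it at a DFT level; bond orders and charges are ours, at B3LYP-D3(BJ)/def2-SVP on the data set's geometries.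

We begin with the drawn structures. In the amine, C5 carries the amino group and H5, and its neighbour C6 carries a methyl group and H6. In the alkene, C3 and C4 are the two methylene carbons. Between reactants and products C5-H5 breaks and C6-H6 breaks, while C3-H5 forms and C4-H6 forms. C5-C6 rises to a double bond, and C3-C4 drops to a single bond. We count the reacting atoms around: C3, C4, H6, C6, C5, H5. That closes a ring of six atoms at the saddle point, with both hydrogens held between two carbons.

What would one say without a computer? The forecaster reasoned that two strong bonds to hydrogen have to be stretched before the new ones give anything back, so it expected a costly step. It thought that the amino group weakens the bond from its carbon to hydrogen, and that this should bring the cost below that of a plain alkane donor. It also expected the nitrogen to stabilise the new alkene, so that the whole exchange should release some energy. The forecaster inferred an early saddle point, in which the breaking bond at the amino carbon would be stretched only in part and the new bond of that hydrogen would still be long.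

Now the height of the step. The calculation gives a barrier of 44.4 kcal/mol in electronic energy at B3LYP-D3/TZVP in the gas phase (above the separate reactants, each as the data set optimised it on its own). On that height, the blind forecast of 52.0 kcal/mol for the barrier in electronic energy at B3LYP-D3/TZVP in the gas phase (above the separate reactants, each as the data set optimised it on its own) came out 7.6 kcal/mol too high. For the balance of the two sides the calculation gives a reaction energy of -10.0 kcal/mol in electronic energy at B3LYP-D3/TZVP in the gas phase (between the molecules of the two sides, each as the data set optimised it on its own). The back reaction then faces a reverse barrier of 54.4 kcal/mol in electronic energy at B3LYP-D3/TZVP in the gas phase (above the separate products, each as the data set optimised it on its own).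

Next we ask where the two hydrogens sit in the ring. The calculated saddle point has lengths of 1.30 Å for C3-H5 and 1.52 Å for C4-H6 and 1.46 Å for C5-H5 and 1.27 Å for C6-H6 at the transition state. For the new bond of H5, the forecast of 1.48 Å for C3-H5 came out 0.18 Å too long. For the old bond of H5, the forecast of 1.34 Å for C5-H5 came out 0.12 Å too short, which counts as a hit. We set the two hydrogens side by side: C3-H5 at the transition state, 1.30 Å, is shorter than C4-H6, 1.52 Å, and C6-H6 at the transition state, 1.27 Å, is shorter than C5-H5, 1.46 Å.

Lengths are one yardstick; we also want each bond's share of its change. For that, the bond orders are of Wiberg's kind, in the IAO basis and the charges are IAO charges, at B3LYP-D3(BJ)/def2-SVP on the data set's geometries. On the amino side of the ring, C3-H5 has made 57% of its change in bond order at the transition state, and C5-H5 has made 58% of its change in bond order. On the methyl side, C4-H6 has made 37% of its change in bond order, and C6-H6 has made 38% of its change in bond order. Between the two forming bonds, at the transition state, C3-H5 is further along than C4-H6; between the two breaking bonds, at the transition state, C5-H5 is further along than C6-H6. Over the four of them, on average the four forming and breaking bonds stand at 48% of their change in bond order at the transition state, and the transition state is central. As a measure of how evenly the ring changes, the calculation gives a synchronicity of 0.86 at the transition state.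

The answer: a barrier of 44.4 kcal/mol in electronic energy at B3LYP-D3/TZVP in the gas phase (above the separate reactants, each as the data set optimised it on its own); C3-H5 at 1.30 Å and C4-H6 at 1.52 Å and C5-H5 at 1.46 Å and C6-H6 at 1.27 Å at the transition state.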